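`N[CH:3](N)[C:1](N)(N)[C:9](=O)O`

The bonds to make and break here run between C9, H3, C3 and C1: `N[CH:3](N)[C:1](N)(N)[C:9](=O)O>>N[C:3](N)=[C:1](N)N.O=[CH:9]O`. What changes in this step is this: a carbon-hydrogen bond forms, a carbon-carbon bond breaks, a carbon-hydrogen bond breaks and a carbon-carbon single bond becomes a double bond; the class of this step holds steps that start from one molecule, taken from two public data sets and computed anew, that share one pattern of such changes with it. For the class it counts which bonds change and which of them share an atom, nothing else in the molecule; no member has more than 10 non-hydrogen atoms.

Notes on the drawing. The reactant is a three-carbon carboxylic acid that carries four amino groups on its two carbons beyond the acid group. C1 stands next to the acid group: it bears two amino groups and is bonded to C3 and to the carboxyl carbon C9. C3 bears the other two amino groups, H3 and its bond to C1, and H3 is the one hydrogen on the carbon chain. C9 carries a doubly bonded oxygen and a hydroxyl group. In the reactant, H3 and C9 are three bonds apart, along the path through C3 and C1. C3-H3 breaks, C1-C9 breaks, and C9-H3 forms, all in the same step. At the saddle point the reacting atoms form a ring of four atoms. One molecule gives two. C1-C3 rises to a double bond, and the alkene product is tetraaminoethene, with two amino groups on each of C1 and C3. The other product is formic acid, where C9 now bears the former H3 in place of its bond to C1.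

Geometries from B3LYP-D3(BJ)/def2-SVP; on them electronic energies in the gas phase, barriers from the minimum at the reactant end of the path. 60.0 kcal/mol at M06-2X/def2-TZVP, 59.4 kcal/mol at ωB97M-V/def2-TZVP: this step's barrier moves by -0.6 kcal/mol between the two. Its class, 309 steps computed alike, has a median of +0.2 kcal/mol for that change, with eight of ten from -1.6 kcal/mol to +1.3 kcal/mol: this step lies inside that span. A small median move, +0.2 kcal/mol: the allowance is what to mind; the barrier at ωB97M-V/def2-TZVP of a next step computed alike is estimated by its barrier at M06-2X/def2-TZVP with the class's median added, give or take 1.8 kcal/mol: in the class itself that held for eight of ten or more of the steps. This step's own barriers, 60.0 kcal/mol at M06-2X/def2-TZVP and 59.4 kcal/mol at ωB97M-V/def2-TZVP, differ by 0.6 kcal/mol; once the median is added the distance is 0.8 kcal/mol (the sum: 60.2 kcal/mol): within the allowance; here the barrier at M06-2X/def2-TZVP taken as it is lies nearer than the sum. This step is itself among the 309 steps counted.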